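Let us put the step on the board and read it: `F[C:6]([CH:3]=[CH2:4])=[CH2:2].CO/[CH:9]=[CH:8]/C#N>>CO[C@H:9]1[CH2:2][C:6](F)=[CH:3][CH2:4][C@@H:8]1C#N`. Two bonds have to be made, C4-C8 and C2-C9. Nothing is severed outright. C4-C3 drops to a single bond, C6-C2 drops to a single bond, and C8-C9 drops to a single bond. C3-C6 rises to a double bond. The step drawn here, read from left to right, is a Diels-Alder reaction.

Now the groups on the drawing. The fluorine stays on C6, the methoxy group is on C9, and the cyano group is on C8. In the product, C8 and C9 are neighbours in a ring of six atoms, which closes through C2 and C4, and the one double bond of that ring is C3-C6.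

We optimise the saddle point and the minima on both sides at B3LYP-D3(BJ)/def2-SVP. Every other level we bring in is a single point on those geometries. At the saddle point the reacting atoms form a ring of six atoms, and the structure is endo, with the cyano group as the reference group.

The questions on the board are plain ones. How high is the barrier at each level? How far apart do the levels put it? What does the dispersion term do to it? And how does the reaction energy read from level to level?

One convention before any number: the setting, unless another is named: electronic energy, B3LYP-D3(BJ)/def2-SVP, the gas phase, with a barrier measured from the separated molecules.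

Shifts come before barriers on this board. We start with the dispersion term: at B3LYP-D3(BJ)/def2-SVP, in electronic energy, the D3(BJ) dispersion term lowers the barrier, counted from the separated molecules, by 9.1 kcal/mol. Now we keep the name of the functional and swap the basis set: in electronic energy in the gas phase, the change from B3LYP-D3(BJ)/def2-SVP to B3LYP-D3(BJ)/6-31G(d)//B3LYP-D3(BJ)/def2-SVP moves the barrier, counted from the separated molecules, by 0.5 kcal/mol: the two values count as about the same. Three other levels remain, and we take them one at a time. Here is the opening one: in electronic energy in the gas phase, the change from B3LYP-D3(BJ)/def2-SVP to M06-2X/def2-TZVP//B3LYP-D3(BJ)/def2-SVP raises the barrier, counted from the separated molecules, by 5.1 kcal/mol. We take the next: in electronic energy in the gas phase, the change from B3LYP-D3(BJ)/def2-SVP to PBE0-D3(BJ)/def2-SVP//B3LYP-D3(BJ)/def2-SVP lowers the barrier, counted from the separated molecules, by 1.8 kcal/mol. And the closing one: in electronic energy in the gas phase, the change from B3LYP-D3(BJ)/def2-SVP to ωB97M-V/def2-TZVP//B3LYP-D3(BJ)/def2-SVP raises the barrier, counted from the separated molecules, by 5.7 kcal/mol.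

Now the barriers themselves, in the same order. Level after level on the same structures (the saddle point and the minima on both sides, from B3LYP-D3(BJ)/def2-SVP), the barrier in electronic energy above the separated molecules in the gas phase reads 20.1 kcal/mol at B3LYP-D3(BJ)/def2-SVP, 29.2 kcal/mol at B3LYP/def2-SVP, 19.6 kcal/mol at B3LYP-D3(BJ)/6-31G(d), 25.2 kcal/mol at M06-2X/def2-TZVP, 18.3 kcal/mol at PBE0-D3(BJ)/def2-SVP and 25.8 kcal/mol at ωB97M-V/def2-TZVP.

What about the two ends of the path? Here the calculation assigns the step a reaction energy of -38.3 kcal/mol in electronic energy between the separate, relaxed molecules of the two sides at B3LYP-D3(BJ)/def2-SVP in the gas phase. Next in the order stands a reaction energy of -30.2 kcal/mol in electronic energy between the separate, relaxed molecules of the two sides at B3LYP/def2-SVP//B3LYP-D3(BJ)/def2-SVP in the gas phase, and beside it we write a reaction energy of -38.4 kcal/mol in electronic energy between the separate, relaxed molecules of the two sides at B3LYP-D3(BJ)/6-31G(d)//B3LYP-D3(BJ)/def2-SVP in the gas phase. Then comes a reaction energy of -38.7 kcal/mol in electronic energy between the separate, relaxed molecules of the two sides at M06-2X/def2-TZVP//B3LYP-D3(BJ)/def2-SVP in the gas phase, and then a reaction energy of -47.9 kcal/mol in electronic energy between the separate, relaxed molecules of the two sides at PBE0-D3(BJ)/def2-SVP//B3LYP-D3(BJ)/def2-SVP in the gas phase. The sequence closes with a reaction energy of -41.1 kcal/mol in electronic energy between the separate, relaxed molecules of the two sides at ωB97M-V/def2-TZVP//B3LYP-D3(BJ)/def2-SVP in the gas phase.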